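In `CO/[C:4](=[N:3]\C)[N-:9][N+:5]#[C:7]c1ccccc1`, the imidoyl carbon C4 carries a methoxy group, and N3, joined to C4 by a double bond, carries a methyl group. C4 is also bonded to N9, which bears the formal negative charge. N9 is bonded to N5, which bears the formal positive charge and is triply bonded to C7, and C7 carries a phenyl group. The step as drawn is `CO/[C:4](=[N:3]\C)[N-:9][N+:5]#[C:7]c1ccccc1>>CO[c:4]1[n:3](C)[c:7](-c2ccccc2)[n:5][n:9]1`. The step drawn here, read from left to right, is a ring closure of an N-imidoyl nitrile imine to a 4H-1,2,4-triazole. N3 and C7 stand at the two ends of an open chain of five atoms, and C7-N3 forms between them. This new bond closes the five-membered ring of the product, and no bond is drawn as breaking. In a drawing of the product with localised double bonds, C4-N3 drops to a single bond and N9-C4 rises to a double bond. C7-N5 drops from a triple to a double bond. N5 and N9 carry no formal charge in the product, and N3 is bonded to three carbons: C4, C7 and the methyl carbon. One level serves throughout, B3LYP-D3(BJ)/def2-SVP, and the energies are electronic; every barrier is taken from the reactant at its lowest located minimum; every structure stays as optimised in the gas phase; a solvent model changes the energy alone. From the gas phase to a conductor-like polarizable continuum model of toluene this step's barrier goes from 5.7 kcal/mol to 6.4 kcal/mol; that makes a shift of +0.7 kcal/mol. Taking the 44 counted steps of the class together, the shifts centre on a median of +0.5 kcal/mol, with eight of ten inside +0.2 kcal/mol to +0.8 kcal/mol; this step, itself counted, lies within that span. With a further step of the class in view, its barrier in the gas phase plus 0.5 kcal/mol stands for the one in the conductor-like model of toluene, plus or minus 0.3 kcal/mol (so far does the span reach from its median); such a margin leaves the continuum model's own error aside; the margin of this class is larger than half of its median shift (0.3 kcal/mol against 0.5 kcal/mol): in eight of ten counted steps the barrier shifts the same way, by +0.2 kcal/mol at one end and +0.8 kcal/mol at the other. Taking this step as the case, 5.7 kcal/mol plus 0.5 kcal/mol is 6.2 kcal/mol; computed in the conductor-like model of toluene, the barrier is 6.4 kcal/mol; the two lie 0.2 kcal/mol apart, inside the margin; the barrier in the gas phase, left as it is, lies 0.7 kcal/mol from the value computed in the conductor-like model of toluene.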